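Start with the bonds, as read off `C/[N:7]=[C:3](\C1CC1)[CH-:8][N+:6]#[C:1]C1CC1>>C[n:7]1[c:3](C2CC2)[cH:8][n:6][c:1]1C1CC1`. C1-N7 is the one new bond, and no drawn bond breaks outright. The step drawn here, read from left to right, is a ring closure of a C-imidoyl nitrile ylide to an imidazole. The rest is a reshuffling along the chain: on the left C1-N6 is drawn triple, C3-N7 double and C8-C3 single, and on the right all three are ring bonds. The product has a five-membered ring. As for the groups, C1 carries a cyclopropyl group, C3 carries a second one, and N7 carries a methyl group. N6 has the formal positive charge and C8 the formal negative one.

That leaves plain questions for anyone planning around this step. How close have C1 and N7 come at the saddle point? How far have C1-N6, C3-N7 and C8-C3 moved by then? Has charge shifted at either end of the new bond? How high is the climb, and where does the step end?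

The optimised structure has a C1-N7 distance of 2.61 Å at the transition state, set against a C1-N7 distance of 1.38 Å at the product end of the path. By bond order is meant the Wiberg bond order in the IAO basis, by charge the IAO charge, at B3LYP-D3(BJ)/def2-SVP. The new bond shows a bond order of 0.17 for C1-N7 at the transition state. C1-N7 has covered 9% of the way to its product bond order. The other three bonds show a bond order of 2.01 for C1-N6, a bond order of 1.70 for C3-N7 and a bond order of 1.14 for C8-C3. Now the two ends of the new bond: C1 carries 0.02 e on C1 at the reactant end of the path and 0.07 e on C1 at the transition state. N7 carries -0.34 e on N7 at the reactant end of the path and -0.33 e on N7 at the transition state. Where does that place the structure between reactant and product? The saddle point is early.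

Now the energies. Unless the sentence names something else, read every energy as free energy (harmonic, 1 M) at ωB97M-V/def2-TZVP on geometries from B3LYP-D3(BJ)/def2-SVP in the gas phase and every barrier as measured from the reactant at its lowest located minimum. The climb comes out as a 1.8 kcal/mol barrier above the reactant at its lowest located minimum, in free energy (harmonic, 1 M) at ωB97M-V/def2-TZVP//B3LYP-D3(BJ)/def2-SVP in the gas phase. The step ends with a reaction energy of -64.9 kcal/mol between the reactant and the product, each at its lowest located minimum, in free energy (harmonic, 1 M) at ωB97M-V/def2-TZVP//B3LYP-D3(BJ)/def2-SVP in the gas phase.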